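The furan `COC(=O)[c:2]1[cH:8][cH:1]o[cH:9]1` carries a methyl ester group on C2. Next to C2 stands C9, one of the two ring carbons bonded to the ring oxygen; the other, C1, is joined to C8. Each of C1, C8 and C9 bears one hydrogen. The second molecule, `C/[CH:4]=[N:7]/C`, is an imine: C4 bears a methyl group and a hydrogen, and N7 bears a methyl group.

What do the two molecules give? The product as drawn is `COC(=O)[C:2]1=[CH:8][C@H:1]2O[C@@H:9]1[C@@H:4](C)[N:7]2C`.

The step drawn here, read from left to right, is a hetero-Diels-Alder reaction of a diene with a heterodienophile.

Which bonds are new on the product side? C9-C4 forms, joining a furan carbon to the carbon end of the imine. C1-N7 forms, joining the other furan carbon to the nitrogen end.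

What is gone? No bond breaks outright. In the furan drawn with alternating bonds, C9-C2 drops to a single bond and C8-C1 drops to a single bond, while C2-C8 rises to a double bond. In the imine, C4-N7 drops to a single bond.

What does the product look like at the new bonds? It is a bicycle with C1 and C9 as bridgeheads, and the ring oxygen forms a one-atom bridge. C1, C9 and C4 are stereocentres, and N7 is bonded to three carbons.

The energies are electronic, in the gas phase; the geometries come from B3LYP-D3(BJ)/def2-SVP and stay the same at both levels; by reaction energy is meant the difference between the separate, relaxed molecules of the two sides.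

This step's reaction energy is 9.6 kcal/mol at B3LYP/def2-SVP and 0.7 kcal/mol at B3LYP-D3(BJ)/def2-SVP, a shift of -8.9 kcal/mol.

Among the 648 steps counted for this class, the shift has a median of -6.7 kcal/mol, eight of ten from -8.3 kcal/mol to -5.1 kcal/mol; among those counted, this step lies under that span.

For a further step in this class, the reaction energy at B3LYP-D3(BJ)/def2-SVP is estimated as the one at B3LYP/def2-SVP less 6.7 kcal/mol, with a margin of 1.6 kcal/mol (how far the span above reaches from its median); that margin is on the change of level alone.

Applied to this step, the rule turns 9.6 kcal/mol into 2.9 kcal/mol (less 6.7 kcal/mol); the calculation at B3LYP-D3(BJ)/def2-SVP has 0.7 kcal/mol, 2.2 kcal/mol away, outside the margin.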